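`FC(F)[C:1]#[N+:6][S-:3].C[C:8](C)=[CH:7]C=O>>C[C:8]1(C)[C:1](C(F)F)=[N:6][S:3][C@H:7]1C=O`

`FC(F)[C:1]#[N+:6][S-:3].C[C:8](C)=[CH:7]c1ccoc1>>C[C:8]1(C)[C:1](C(F)F)=[N:6][S:3][C@H:7]1c1ccoc1`

The pair shown is made of two reactions of a single class: from left to right as drawn, a 1,3-dipolar cycloaddition of a nitrile sulfide to an alkene each time.

The single change between the two structures is the group on C7: a formyl group in the formyl member, a 3-furyl group in the 3-furyl member. The left-hand side of each reaction holds two separate molecules. One of them, the nitrile sulfide, is common to both members: C1 carries a difluoromethyl group and is triply bonded to N6, which bears the formal positive charge, and N6 is bonded to S3, which bears the formal negative charge. The other is an alkene with a double bond C8-C7, where C8 carries two methyl groups and C7 carries one hydrogen and the group that varies. The right-hand side of each reaction holds one molecule, with a five-membered ring made up of C1, N6, S3, C7 and C8. Two bonds form, C1-C8 and S3-C7. C8-C7 drops to a single bond, C1-N6 drops to a double bond, and the formal charges on N6 and S3 are gone. The varied group sits directly on C7 on both sides: on the left on an atom of the alkene double bond, on the right on the ring carbon bonded to S3 and C8. C7 is an atom whose bonds change. In the formyl member it is bonded to the carbonyl carbon; in the 3-furyl member it is bonded to a furan ring carbon that has no bond to the ring oxygen.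

For both members the reaction energy is taken between the separate, relaxed molecules of the two sides, right-hand side less left-hand side; in the solvent model no structure is relaxed again: reactants and products stand as optimised in the gas phase; the reaction energies compared are electronic ones, from the single level B3LYP-D3(BJ)/def2-SVP; two reaction energies within 1.0 kcal/mol of each other are too close to call; otherwise the more negative one is named as the lower.

The formyl member's reaction energy in the gas phase amounts to -46.3 kcal/mol, the 3-furyl member's to -50.6 kcal/mol, so that the 3-furyl member lies 4.3 kcal/mol lower.

In a conductor-like polarizable continuum model of toluene, -45.4 kcal/mol is computed as the reaction energy of the formyl member, -49.8 kcal/mol as that of the 3-furyl member; the difference comes to 4.4 kcal/mol, and the lower value belongs to the 3-furyl member.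

Run the 3-furyl member's reaction forwards and the formyl member's backwards, on paper: the energy of that exchange is the 3-furyl member's reaction energy less the formyl member's.

The step from the gas phase to the conductor-like model of toluene changes the reaction energy of the formyl member by +0.9 kcal/mol and that of the 3-furyl member by +0.8 kcal/mol: the difference goes from -4.3 kcal/mol to -4.4 kcal/mol, a change of 0.1 kcal/mol.

For this class the count runs over 1,131 pairs, which draw on 621 reactions: a reaction energy shifts by 1.4 kcal/mol in the median, a difference by 0.4 kcal/mol (sizes only); eight in ten differences change by 0.8 kcal/mol at most; of 879 pairs with a lower member in the gas phase, that member is still the lower in the conductor-like model of toluene in 854, the other one in 1, and the call is too close in 24; this pair is part of that count.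

On a further pair from this class, no correction is applied: the difference in the gas phase is taken over in the conductor-like model of toluene, and eight times out of ten that misses by 0.8 kcal/mol or less; of the 879 ranked pairs the ranking survives in 854; single reaction energies are shifted at least twice as much, 1.4 kcal/mol against 0.4 kcal/mol in the median; whether the continuum model is right in itself, these counts do not say.

This pair: a change of 0.1 kcal/mol in the difference, within the 0.8 kcal/mol that covers eight pairs in ten; the 3-furyl member stays the lower member, in the gas phase and in the conductor-like model of toluene.

How often such an estimate holds was counted on some computed cases of the class; for further cases it may hold less often.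

On the same geometries the more reliable ωB97M-V/def2-TZVP gives gas-phase reaction energies of -56.6 kcal/mol for the formyl member and -59.2 kcal/mol for the 3-furyl member.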